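The bonds to be made in `CC(=O)/[CH:3]=[N+:4](\C)[CH2-:9].C/[CH:2]=[N:8]/C>>CC(=O)[C@H:3]1[N:4](C)[CH2:9][N:8](C)[C@H:2]1C` are C3-C2 and C9-N8, and C2-N8 and C3-N4 each drop to a single bond. The step drawn here, read from left to right, is a 1,3-dipolar cycloaddition of an azomethine ylide to an imine. Partner A is `[CH2-:9]/[N+:4](C)=[CH:3]/C(C)=O`, which bears C3, N4 and C9, and partner B is `C/[CH:2]=[N:8]/C`, which bears C2 and N8.

Before planning anything, look at what sits on the reacting atoms. In partner A, C3 carries an acetyl group and a hydrogen, N4 carries a methyl group and the formal plus charge, and C9 is a methylene end with the formal minus charge. In partner B, C2 and N8 each carry a methyl group. The drawn product is a five-membered ring with two nitrogens in it.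

That leaves some plain questions. Does the path stop at an intermediate on the way to the ring? What does the saddle point look like? Which partner pays for getting into shape, how high is the climb, and where does the step end?

The intermediate question comes up straight away: the path runs in one stage. The transition state found is endo, with the acetyl carbonyl group s-cis to the reacting C3-N4 double bond. The optimised structure has lengths of 2.31 Å for C3-C2 and 2.03 Å for C9-N8 at the transition state. The finished ring has C3-C2 measuring 1.58 Å at the product end of the path and C9-N8 measuring 1.47 Å.

Lengths are only part of the story for a bond in the making. The bond orders are of Wiberg's kind, in the IAO basis and the charges are IAO charges, at B3LYP-D3(BJ)/def2-SVP. The bond order of C3-C2 at the transition state, 0.32, is smaller than that of C9-N8, 0.43. The two forming bonds have made 38% of their change in bond order on average at the transition state. The link between the imine carbon and nitrogen, C2-N8, shows a bond order of 1.50 for C2-N8. Where between the two ends of the path does this point lie? The saddle point is early.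

What happens to the charges at the two ends of the new C9-N8 bond? The methylene end of partner A has C9 with a charge of -0.21 e at the reactant end of the path and C9 with a charge of -0.11 e at the transition state. The imine nitrogen of partner B has N8 with a charge of -0.28 e at the reactant end of the path and N8 with a charge of -0.29 e at the transition state.

Now the cost. Unless something else is named, an energy here is an electronic energy at ωB97M-V/def2-TZVP on geometries from B3LYP-D3(BJ)/def2-SVP in the gas phase and a barrier is counted from the complex of the two partners. Which partner pays for the bending? The electronic distortion energy of partner A at B3LYP-D3(BJ)/def2-SVP in the gas phase, 16.5 kcal/mol, is larger than that of partner B, 8.5 kcal/mol. Against that bill stands an electronic interaction energy of -21.3 kcal/mol between the two distorted partners at the transition state at B3LYP-D3(BJ)/def2-SVP in the gas phase. For the climb from the complex itself, the calculation gives a barrier of 13.2 kcal/mol in electronic energy above the complex of the two partners at ωB97M-V/def2-TZVP//B3LYP-D3(BJ)/def2-SVP in the gas phase. The step ends at the ring, with a reaction energy that comes to -36.7 kcal/mol in electronic energy between the minima at the two ends of the path at ωB97M-V/def2-TZVP//B3LYP-D3(BJ)/def2-SVP in the gas phase.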